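`C[CH2:8][OH:4].FC(F)[C:5](C1CCC1)=[O:2]>>C[CH:8]=[O:4].FC(F)[C@H:5](C1CCC1)[OH:2]`

`C[CH2:8][OH:4].COc1ccccc1[C:5](C(F)F)=[O:2]>>C[CH:8]=[O:4].COc1ccccc1[C@H:5](C(F)F)[OH:2]`

As drawn, from left to right, either reaction is an uncatalysed transfer of two hydrogens from an alcohol to a carbonyl group.

What stays the same in both reactions is the alcohol and the core of the carbonyl partner. The alcohol is ethanol, in which C8 carries a methyl group, the oxygen O4 and the hydrogen H8, and O4 carries the hydrogen H4. The carbonyl partner is a ketone in each case, with the carbonyl carbon C5 doubly bonded to the oxygen O2 and singly bonded to a difluoromethyl group. The same bonds are drawn to change in the cyclobutyl member and the 2-methoxyphenyl member: H8-C8 breaks and H8-C5 forms; O4-H4 breaks and H4-O2 forms. C8-O4 rises to a double bond, and C5-O2 drops to a single bond. The one group that is changed is the other substituent on C5, and C5 is an atom that takes up a new bond. In the cyclobutyl member this substituent is a saturated ring of four carbons, joined to C5 through one ring carbon. In the 2-methoxyphenyl member it is a benzene ring, joined to C5 through one ring carbon and bearing a methoxy group on the neighbouring ring carbon. That methoxy group stands further off from the reacting atoms. One product is acetaldehyde in both reactions, with C8 and O4 as its carbonyl group. The other is a secondary alcohol in which C5 bears the former H8, a hydroxyl group made up of O2 and the former H4, the difluoromethyl group and the varied group.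

Each structure is the one optimised in the gas phase, with the solvent model added by a single-point calculation; for either member a barrier is the height above the separated molecules; all barriers here are electronic energies from one level, B3LYP-D3(BJ)/def2-SVP; at 1.0 kcal/mol or less a gap counts as too close to call.

The cyclobutyl member comes to a barrier of 16.2 kcal/mol in the gas phase, the 2-methoxyphenyl member to one of 15.9 kcal/mol; at 0.3 kcal/mol apart the two are too close to call.

In a conductor-like polarizable continuum model of acetonitrile the calculation gives 18.1 kcal/mol for the cyclobutyl member and 19.7 kcal/mol for the 2-methoxyphenyl member; the cyclobutyl member's is the lower by 1.6 kcal/mol.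

With the change of medium the cyclobutyl member's barrier moves by +1.9 kcal/mol and the 2-methoxyphenyl member's by +3.8 kcal/mol; taken as the 2-methoxyphenyl member's barrier less the cyclobutyl member's, the gap is -0.3 kcal/mol in the gas phase and +1.6 kcal/mol in the conductor-like model of acetonitrile, a move of 1.9 kcal/mol.

For the 250 pairs counted in this class, which 226 reactions make up, barriers move by 2.4 kcal/mol in the median, gaps by 0.4 kcal/mol, each taken without its sign; in eight of ten pairs the gap moves by 0.9 kcal/mol at most; the order that is called in the gas phase, in 136 pairs, stands in the conductor-like model of acetonitrile in 111, is turned round in none and is too close to call in 25; this pair is one of those counted.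

As for a further pair of this class, the gap in the conductor-like model of acetonitrile is estimated as the gap in the gas phase, plus or minus 0.9 kcal/mol in eight cases of ten; the barriers themselves move at least twice as far: 2.4 kcal/mol in the median against 0.4 kcal/mol; the 0.9 kcal/mol comes from the spread of the gaps' moves and says nothing of the error of the continuum model.

With 1.9 kcal/mol, the move of this pair's gap lies beyond the allowance of 0.9 kcal/mol; too close to call in the gas phase, the pair's order is called in the conductor-like model of acetonitrile: the cyclobutyl member has the lower barrier.

How often such an estimate holds was counted on some computed cases of the class; for further cases it may hold less often.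

The gas-phase barriers are better taken from ωB97M-V/def2-TZVP, which on the same geometries gives 25.6 kcal/mol for the cyclobutyl member and 24.6 kcal/mol for the 2-methoxyphenyl member.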